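The sulfide `C[S:8]Cc1ccccc1F` has S8 between a methyl group and a benzyl group, and the benzyl ring bears a fluorine on the carbon next to the point of attachment. The alkyl halide `COC(=O)[CH2:4][Cl:3]` has C4 as a methylene carbon that holds Cl3 on one side and the carbonyl carbon of a methyl ester on the other. The reaction as drawn is `C[S:8]Cc1ccccc1F.COC(=O)[CH2:4][Cl:3]>>COC(=O)[CH2:4][S@@+:8](C)Cc1ccccc1F.[Cl-:3]`. The step drawn here, read from left to right, is a bimolecular alkylation of a sulfide by an alkyl halide to a sulfonium salt. S8-C4 forms and C4-Cl3 breaks. On the right of the arrow S8 bears three carbon groups and a formal positive charge, and Cl3 stands alone as chloride.

The forecaster judged the ester group beside C4 to make that carbon an easy site of attack. It thought the fluorine on the ring too remote from S8 to reduce its nucleophilicity by more than a mild degree. The forecaster reasoned that a neutral sulfur attacking a neutral carbon would separate charge. Even with the solvent, the barrier should not be low. The forecaster thought that this charge separation would make the transition state late. The breaking of C4-Cl3 should lead the formation of S8-C4. The path should pass through a single saddle in one continuous stage.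

Turning to the calculation, the level is B3LYP-D3(BJ)/ma-def2-SVP (with p functions on hydrogen) in a conductor-like polarizable continuum model of acetonitrile and the energies are given in electronic energy, unless something else is named; a barrier is counted from the complex of the two partners; the geometries were optimised in that medium too. Throughout, bond orders are Wiberg bond orders in the IAO basis. Take the two bonds at C4, S8-C4 and C4-Cl3: at 26% of the stretch of the path in which the bonds change the electronic energy at B3LYP-D3(BJ)/ma-def2-SVP (with p functions on hydrogen) in a conductor-like polarizable continuum model of acetonitrile is 11.2 kcal/mol above the complex of the two partners, with S8-C4 at 2.65 Å (bond order 0.19), C4-Cl3 at 2.14 Å (0.67).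

Where does the transition state lie? The transition state lies at 47% of the stretch of the path in which the bonds change. The blind forecast that the transition state would be late does not hold: the two forming and breaking bonds have made 49% of their change in bond order at the transition state, on average: by that measure (under 40% early, over 60% late) it is central; where it lies on the way, in per cent of the stretch, is another measure.

How high is this saddle? The calculation arrives at a barrier of 23.0 kcal/mol in electronic energy above the complex of the two partners at ωB97M-V/def2-TZVP//B3LYP-D3(BJ)/ma-def2-SVP (with p functions on hydrogen) in a conductor-like polarizable continuum model of acetonitrile. Beside it stands a barrier of 14.3 kcal/mol in electronic energy above the complex of the two partners at B3LYP-D3(BJ)/ma-def2-SVP (with p functions on hydrogen) in a conductor-like polarizable continuum model of acetonitrile. The blind forecast of 18.0 kcal/mol for the barrier in electronic energy above the complex of the two partners at B3LYP-D3(BJ)/ma-def2-SVP (with p functions on hydrogen) in a conductor-like polarizable continuum model of acetonitrile came out 3.7 kcal/mol too high.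

Do the bonds change together or one after the other? The blind forecast that C4-Cl3 would change before S8-C4 along the path has the numbers leaning in its favour: they put C4-Cl3 ahead, though not by enough on every measure for a firm call. C4-Cl3 is half changed at 42% of the stretch of the path in which the bonds change, and S8-C4 is half changed at 55% of that stretch. As to the shape of the path, the blind forecast that the path would run in one stage holds: along the path the bonds change in one stage.

On the descent, S8-C4 and C4-Cl3 are again the bonds to watch: at 74% of the stretch of the path in which the bonds change the electronic energy at B3LYP-D3(BJ)/ma-def2-SVP (with p functions on hydrogen) in a conductor-like polarizable continuum model of acetonitrile is 9.4 kcal/mol above the complex of the two partners, with S8-C4 at 2.18 Å (bond order 0.70), C4-Cl3 at 2.62 Å (0.16). At 74% of that stretch the path is not yet at its end: the energy there lies 16.0 kcal/mol above the minimum at the product end of the path. The calculation gives a reaction energy in electronic energy between the minima at the two ends of the path at B3LYP-D3(BJ)/ma-def2-SVP (with p functions on hydrogen) in a conductor-like polarizable continuum model of acetonitrile that comes to -6.6 kcal/mol.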